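The forecaster thought first of a ring contraction. The reactant `C=[C:6]1O[CH:5]=[C:3](C)[N:1]1N` is a ring of five atoms in which C6 carries a methylene group outside the ring and stands between the ring oxygen and N1, and N1 carries an amino group. C3 bears the methyl group and is joined to N1 on one side and to C5 on the other. In the product `C=[C:6]1O[C@H:5]1/[C:3](C)=[N:1]/N` the atoms C6, C5 and the oxygen make up a ring of three, and C3 and N1 hang from it as a side chain.

Which bonds must change can be read from the drawings. N1-C6 breaks and C6-C5 forms. C3-C5 drops to a single bond, and N1-C3 rises to a double bond.

How high should the barrier be? The forecaster judged the small ring with its methylene group to be costly, and it thought that the new carbon-nitrogen double bond would not pay for it. The forecaster reasoned that a migration of this kind would lack a good orbital pathway. The barrier was therefore expected to lie beyond usual pericyclic values.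

Where should the transition state sit? The forecaster argued from the expected energy cost of the step that the transition state would be late. The forming bond was accordingly expected to be already fairly short. The breaking bond should, in the forecaster's view, be stretched clearly beyond its starting length.

Now the geometry of the saddle point. There the reacting atoms form a ring of four atoms, and the path runs in one stage. The bond that closes the small ring comes out as C6-C5 measuring 1.81 Å at the transition state, on its way to C6-C5 measuring 1.44 Å at the product end of the path. The blind forecast of 1.90 Å for C6-C5 at the transition state is 0.09 Å longer than the calculated value and counts as a hit.

Next the bond to nitrogen. The optimised structures have N1-C6 measuring 1.40 Å at the reactant end of the path and N1-C6 measuring 2.05 Å at the transition state. For this distance, the forecast of 2.15 Å for N1-C6 is 0.10 Å longer than the calculated value and counts as a hit.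

How far have the bonds come? A word on the measures is needed: the bond orders are of Wiberg's kind, in the IAO basis and the charges are IAO charges, at B3LYP-D3(BJ)/def2-SVP. At the saddle point the calculation finds a C6-C5 bond order of 0.48 at the transition state and an N1-C6 bond order of 0.37. The two bonds that only change their order show an N1-C3 bond order of 1.48 and a C3-C5 bond order of 1.29. In terms of progress, C6-C5 stands at 48% of its change in bond order, and N1-C6 stands at 66% of its change in bond order. Across the pair, on average the two forming and breaking bonds stand at 57% of their change in bond order, with a synchronicity of 0.84 at the transition state. On the placement along the path, the blind forecast that the transition state would be late does not hold: the transition state is central.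

Do the charges move? C6 carries a charge of 0.29 e on C6 at the reactant end of the path and a charge of 0.26 e on C6 at the transition state. N1 has a charge of -0.08 e on N1 at the reactant end of the path and a charge of -0.14 e on N1 at the transition state.

What remains is the energy. As a convention, barriers are counted from the minimum at the reactant end of the path; unless something else is named they are given in electronic energy, in the gas phase, at ωB97M-V/def2-TZVP//B3LYP-D3(BJ)/def2-SVP. The two ends of the path are separated by a reaction energy in electronic energy between the minima at the two ends of the path at ωB97M-V/def2-TZVP//B3LYP-D3(BJ)/def2-SVP in the gas phase that comes to 23.2 kcal/mol. For the climb itself, with the saddle point and the minima on both sides kept as optimised at B3LYP-D3(BJ)/def2-SVP, the barrier in electronic energy above the minimum at the reactant end of the path in the gas phase comes to 76.7 kcal/mol at B3LYP-D3(BJ)/def2-SVP, 78.3 kcal/mol at M06-2X/def2-TZVP and 77.7 kcal/mol at ωB97M-V/def2-TZVP. Set against that, the blind forecast of 46.0 kcal/mol for the barrier in electronic energy above the minimum at the reactant end of the path at ωB97M-V/def2-TZVP//B3LYP-D3(BJ)/def2-SVP in the gas phase lies 31.7 kcal/mol under the calculated value.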